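What changes, atom by atom, when this furan compound comes apart?

Start with the groups on the reacting atoms in `c1coc([S@@:3]([S:8][CH3:5])=[O:1])c1>>[CH2:5]=[S:8].c1coc([S:3][OH:1])c1`. S3 carries the furan ring, through the ring carbon beside the ring oxygen, and it also carries O1 and S8. S8 bears the methyl carbon C5, and H5 is one of the three hydrogens on C5. The step drawn here, read from left to right, is a syn elimination of a thiosulfinate over five centres, giving a thiocarbonyl compound and a sulfenic acid. The reactant `[CH3:5][S:8][S@@:3](=[O:1])c1ccco1` is the thiosulfinate; on the product side stand thioformaldehyde `[CH2:5]=[S:8]` and the furyl sulfenic acid `[OH:1][S:3]c1ccco1`. The H5-O1 bond is new on the product side, while the C5-H5 and S3-S8 bonds are gone. C5-S8 rises to a double bond, with C5 as a methylene end. The sulfur-oxygen bond at S3 is drawn double on the left and single on the right. S3 has a drawn configuration in the reactant and none in the sulfenic acid.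

The geometries come from B3LYP-D3(BJ)/def2-SVP and stay the same at both levels; all energies are electronic energies in the gas phase; by reaction energy is meant the difference between the separate, relaxed molecules of the two sides. From B3LYP-D3(BJ)/def2-SVP to ωB97M-V/def2-TZVP this step's reaction energy goes from 16.2 kcal/mol to 21.2 kcal/mol: a shift of +5.0 kcal/mol. In this class, with 83 steps counted, the shift has its median at +4.9 kcal/mol; +2.8 kcal/mol to +6.3 kcal/mol holds eight of ten; this step is among those counted and lies inside that span. On a further step of the class, add 4.9 kcal/mol to the value at B3LYP-D3(BJ)/def2-SVP, and the result estimates its reaction energy at ωB97M-V/def2-TZVP, allowing 2.1 kcal/mol (how far the span above reaches from its median); that margin is on the change of level alone. For this step the rule yields 16.2 kcal/mol plus 4.9 kcal/mol, that is 21.1 kcal/mol, against 21.2 kcal/mol at ωB97M-V/def2-TZVP; the difference, 0.1 kcal/mol, is inside the margin.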